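Here is the step on the board: `c1cc([C:6]#[N+:9][CH-:3][C:5]2=[C:1]([CH3:4])CCC2)ccn1>>c1cc(/[CH:6]=[N:9]/[CH:3]=[C:5]2/CCC[C:1]2=[CH2:4])ccn1`. We go through the left side atom by atom. C6 carries a pyridine ring and is triple-bonded to N9, which bears a positive charge. N9 is joined to C3, a carbon with a negative charge and one hydrogen. C3 stands on C5, a member of a five-membered carbocycle, and C5 is double-bonded to C1, its neighbour in that ring. C1 carries the methyl group C4, and H4 is one of the hydrogens of that methyl group.

The step drawn here, read from left to right, is a [1,6] shift of hydrogen from a methyl group, cis to the dipole on the far carbon of the vinyl group, to the nitrile carbon of a C-vinyl nitrile ylide, giving a 2-azatriene. The right side has the former H4 on C6, so H4-C4 breaks and H4-C6 forms. C4-C1 rises to a double bond, C5-C3 rises to a double bond, C1-C5 drops to a single bond, and C6-N9 drops to a double bond.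

The calculation optimises the saddle point and the minima on both sides at B3LYP-D3(BJ)/def2-SVP; every other level is a single point on those structures. What height does this saddle point have at each level? What does the reaction energy come to at each? And how far does each barrier lie from the value at the geometry's own level?

We keep one convention on the board: unless something else is named, an energy here is an electronic energy at B3LYP-D3(BJ)/def2-SVP in the gas phase and a barrier is counted from the reactant at its lowest located minimum. For the height of the saddle point, with the saddle point and the minima on both sides kept as optimised at B3LYP-D3(BJ)/def2-SVP, the barrier in electronic energy above the reactant at its lowest located minimum in the gas phase comes to 14.4 kcal/mol at B3LYP-D3(BJ)/def2-SVP, 16.6 kcal/mol at B3LYP/6-31G(d), 16.6 kcal/mol at B3LYP/def2-SVP, 14.5 kcal/mol at B3LYP-D3(BJ)/6-31G(d), 18.6 kcal/mol at M06-2X/def2-TZVP and 17.2 kcal/mol at ωB97M-V/def2-TZVP.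

Now the reaction energies, in the same order of levels. At the head of the column stands a reaction energy of -22.0 kcal/mol between the reactant and the product, each at its lowest located minimum, in electronic energy at B3LYP-D3(BJ)/def2-SVP in the gas phase. Next in line is a reaction energy of -22.8 kcal/mol between the reactant and the product, each at its lowest located minimum, in electronic energy at B3LYP/6-31G(d)//B3LYP-D3(BJ)/def2-SVP in the gas phase. Beneath it we write a reaction energy of -21.4 kcal/mol between the reactant and the product, each at its lowest located minimum, in electronic energy at B3LYP/def2-SVP//B3LYP-D3(BJ)/def2-SVP in the gas phase. The column continues with a reaction energy of -23.4 kcal/mol between the reactant and the product, each at its lowest located minimum, in electronic energy at B3LYP-D3(BJ)/6-31G(d)//B3LYP-D3(BJ)/def2-SVP in the gas phase. Then comes a reaction energy of -23.6 kcal/mol between the reactant and the product, each at its lowest located minimum, in electronic energy at M06-2X/def2-TZVP//B3LYP-D3(BJ)/def2-SVP in the gas phase. The final entry is a reaction energy of -25.3 kcal/mol between the reactant and the product, each at its lowest located minimum, in electronic energy at ωB97M-V/def2-TZVP//B3LYP-D3(BJ)/def2-SVP in the gas phase.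

That leaves the gaps from the geometry's own level, taken through the same row of levels. At the start of the row, going from B3LYP-D3(BJ)/def2-SVP to B3LYP/6-31G(d)//B3LYP-D3(BJ)/def2-SVP, in electronic energy in the gas phase, raises the barrier, counted from the reactant at its lowest located minimum, by 2.2 kcal/mol. For the next entry, going from B3LYP-D3(BJ)/def2-SVP to B3LYP/def2-SVP//B3LYP-D3(BJ)/def2-SVP, in electronic energy in the gas phase, raises the barrier, counted from the reactant at its lowest located minimum, by 2.2 kcal/mol. On the board beside it, going from B3LYP-D3(BJ)/def2-SVP to B3LYP-D3(BJ)/6-31G(d)//B3LYP-D3(BJ)/def2-SVP, in electronic energy in the gas phase, moves the barrier, counted from the reactant at its lowest located minimum, by 0.1 kcal/mol: the two values count as about the same. Moving along, going from B3LYP-D3(BJ)/def2-SVP to M06-2X/def2-TZVP//B3LYP-D3(BJ)/def2-SVP, in electronic energy in the gas phase, raises the barrier, counted from the reactant at its lowest located minimum, by 4.2 kcal/mol. And at the end of the row, going from B3LYP-D3(BJ)/def2-SVP to ωB97M-V/def2-TZVP//B3LYP-D3(BJ)/def2-SVP, in electronic energy in the gas phase, raises the barrier, counted from the reactant at its lowest located minimum, by 2.8 kcal/mol.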